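Student: How close can one come to the transition state of this nitroso shift with ring closure by looking at the structures alone?

A good case to test that on. The forecaster could see the two drawn structures, the list of bonds that change, and the method that was to be used. It saw no energy, no length, no bond order. The reactant is `C/[C:8](=[CH:6]\N)[NH:4][N:7]=O` and the product is `C[C:8]1([N:7]=O)[CH:6](N)[NH:4]1`. In the open chain, C8 carries a methyl group and N4, and N4 carries the nitroso nitrogen N7. C6 bears the amino group. In the product, N4, C6 and C8 make up a three-membered ring, and the nitroso group stands on C8. To get there, N4-N7 breaks, C8-N7 forms and N4-C6 forms, while C8-C6 drops to a single bond.

Now the reasoning. The forecaster pictured the step as a shift of the nitroso group from N4 to C8, coupled with closure of N4 onto C6. The forecaster argued that the chain is delocalised from the amino group through the double bond to the nitroso group, and that N4-N7 has some double-bond character. It reasoned that the product gives all of this up and has a small ring to pay for as well. The forecaster concluded that the product should lie well above the reactant in energy, so that the transition state would look like the product. The ring bond N4-C6 was expected to be largely made there, and N4-N7 was expected to be largely broken. In the forecaster's view the amino group and the methyl group would help only slightly. The barrier was therefore expected to be very high.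

Then the calculation, beginning with the geometry of the saddle point, where the reacting atoms form a ring of four atoms. For the ring-closing contact the optimised structure has N4-C6 measuring 2.38 Å at the transition state. On that distance, the forecast of 1.85 Å for N4-C6 is 0.53 Å shorter than the calculated value. The bond that carries the nitroso group in the reactant comes next, with N4-N7 measuring 1.32 Å at the reactant end of the path and N4-N7 measuring 2.04 Å at the transition state. The forecast of 1.95 Å for N4-N7 is 0.09 Å shorter than the calculated value and counts as a hit. The new bond of the nitroso group shows C8-N7 measuring 1.59 Å.

How far has each bond come? A word on the quantities: the charges are IAO charges and the bond orders are of Wiberg's kind, in the IAO basis, at B3LYP-D3(BJ)/def2-SVP. By that count, N4-C6 stands at 17% of its change in bond order at the transition state, while C8-N7 stands at 68% of its change in bond order and N4-N7 stands at 66% of its change in bond order. Over the whole set, the three forming and breaking bonds have made 50% of their change in bond order on average. As to where the saddle point stands on the path, the blind forecast that the transition state would be late does not hold: the transition state is central.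

Finally the energies, and their convention: what follows is electronic energy at ωB97M-V/def2-TZVP on geometries from B3LYP-D3(BJ)/def2-SVP in the gas phase wherever nothing else is named, with each barrier counted from the minimum at the reactant end of the path. The two ends of the path are separated by a reaction energy of 11.9 kcal/mol in electronic energy between the minima at the two ends of the path at ωB97M-V/def2-TZVP//B3LYP-D3(BJ)/def2-SVP in the gas phase. The climb to the saddle point comes out as a barrier of 61.4 kcal/mol in electronic energy above the minimum at the reactant end of the path at ωB97M-V/def2-TZVP//B3LYP-D3(BJ)/def2-SVP in the gas phase. Set against this number, the blind forecast of 52.0 kcal/mol for the barrier in electronic energy above the minimum at the reactant end of the path at ωB97M-V/def2-TZVP//B3LYP-D3(BJ)/def2-SVP in the gas phase lies 9.4 kcal/mol under the calculated value.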